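In `c1ccc(/[CH:5]=[CH:6]/[CH2:2][O:1][C:4]#[N:7])nc1` a cyanate group is joined through O1 to the methylene carbon C2. C2 is bonded to C6, C6 is doubly bonded to C5, and C5 carries a pyridyl ring attached through the carbon next to the ring nitrogen. The cyanate carbon C4 lies between O1 and the terminal nitrogen N7, to which it is triply bonded. In the product `c1ccc([C@H:5]([N:7]=[C:4]=[O:1])[CH:6]=[CH2:2])nc1` the pyridyl-bearing carbon C5 holds an isocyanate group through N7, and a vinyl group made of C6 and C2 stands beside it. Reading one drawing against the other names the changes. N7-C5 forms. O1-C2 breaks. C2-C6 rises to a double bond, and C6-C5 drops to a single bond. Within the migrating group, C4-O1 rises to a double bond, while N7-C4 goes from triple to double as drawn. One bond forms, one bond breaks, and C5 becomes a stereocentre. At the saddle point the reacting atoms O1, C2, C6, C5, N7 and C4 form a ring of six atoms. The saddle point and the minima on both sides were optimised at B3LYP-D3(BJ)/def2-SVP in the gas phase; every other level enters as a single point on those geometries. How high is the barrier at the geometry's own level? What does each of the other levels give for the same saddle point? By how much does each differ from the geometry's own level, and in which direction? An energy needs a convention: what follows is electronic energy at B3LYP-D3(BJ)/def2-SVP in the gas phase wherever nothing else is named, with each barrier counted from the reactant at its lowest located minimum. For the allyl cyanate, the barrier in electronic energy above the reactant at its lowest located minimum in the gas phase, always with the saddle point and the minima on both sides as optimised at B3LYP-D3(BJ)/def2-SVP, comes to 13.3 kcal/mol at B3LYP-D3(BJ)/def2-SVP, 14.9 kcal/mol at B3LYP/6-31G(d) and 17.7 kcal/mol at ωB97X-D/6-311+G(d,p). The energy change of the whole step is a separate matter. For the geometry's own level the computation yields a reaction energy of -26.5 kcal/mol in electronic energy between the separate, relaxed molecules of the two sides at B3LYP-D3(BJ)/def2-SVP in the gas phase. The first single point gives a reaction energy of -21.6 kcal/mol in electronic energy between the separate, relaxed molecules of the two sides at B3LYP/6-31G(d)//B3LYP-D3(BJ)/def2-SVP in the gas phase. The second single point gives a reaction energy of -25.9 kcal/mol in electronic energy between the separate, relaxed molecules of the two sides at ωB97X-D/6-311+G(d,p)//B3LYP-D3(BJ)/def2-SVP in the gas phase. The shifts of the barrier come next, in the same order of levels. For the first of the single points, set against B3LYP-D3(BJ)/def2-SVP, B3LYP/6-31G(d)//B3LYP-D3(BJ)/def2-SVP raises the barrier, counted from the reactant at its lowest located minimum, by 1.5 kcal/mol, both in electronic energy in the gas phase. For the second, set against B3LYP-D3(BJ)/def2-SVP, ωB97X-D/6-311+G(d,p)//B3LYP-D3(BJ)/def2-SVP raises the barrier, counted from the reactant at its lowest located minimum, by 4.4 kcal/mol, both in electronic energy in the gas phase.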